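A forecaster working blind saw the structures, the bonds that change, the level, the medium and what was asked; it saw no number of the calculation. It had no energy, no length and no charge to go on. The step as drawn is `COC(=O)C[N+:8](=[CH2:5])[O-:7].O=C[CH:9]=[CH2:1]>>COC(=O)C[N:8]1[CH2:5][CH2:1][C@H:9](C=O)[O:7]1`. As drawn, from left to right, this step is a 1,3-dipolar cycloaddition of a nitrone to an alkene. Partner A is `[CH2:5]=[N+:8]([O-:7])CC(=O)OC`, which bears C5, O7 and N8, and partner B is `[CH2:1]=[CH:9]C=O`, which bears C1 and C9. In the drawing, the new bonds C5-C1 and O7-C9 close a five-membered ring that holds N8, and the formyl group stands on C9. C5-N8 and C1-C9 each drop to a single bond.

The forecaster reasoned that the formyl group would draw electrons out of the alkene and make C1 its electrophilic end. It mistook C5 for the nucleophilic end of the dipole, which in a nitrone is the oxygen, and reasoned that C5 would attack C1, and that O7 would close onto C9. The forecaster argued that an unsubstituted C5, a small alkene and this supposed matching of the two ends should all ease the barrier, and it guessed a value above the complex of the two partners. The forecaster expected C5-C1 to carry the dominant orbital interaction and to stand more advanced at the transition state. It guessed a length for each forming bond and expected O7-C9 to remain the longer of the two. Both forming bonds should stay distant from their final values, and the forecaster reasoned that a strongly exothermic reaction should then have an early transition state.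

The calculation begins with the frontier orbitals, where it places the HOMO of partner A at -6.3 eV at B3LYP-D3(BJ)/def2-SVP and the LUMO of partner B at -2.1 eV at B3LYP-D3(BJ)/def2-SVP. Which pairing of the two partners has the narrower separation? The gap from the HOMO of partner B to the LUMO of partner A at B3LYP-D3(BJ)/def2-SVP, 6.2 eV, is larger than the gap from the HOMO of partner A to the LUMO of partner B at B3LYP-D3(BJ)/def2-SVP, 4.2 eV. The saddle point belongs to the endo arrangement, with the formyl group s-cis to the reacting double bond beside it and the reacting atoms in a ring of five. The optimised structure has a single imaginary frequency of 388i cm-1, and the path has a single stage.

How far apart do the reacting atoms stand at that point? The new carbon-carbon contact appears as C5-C1 measuring 2.03 Å at the transition state. The forecast of 2.15 Å for C5-C1 proved 0.12 Å too long, which counts as a hit. The carbon-oxygen contact appears as O7-C9 measuring 2.36 Å. The forecast of 2.40 Å for O7-C9 proved 0.04 Å too long, which counts as a hit. The closed ring then has C5-C1 measuring 1.54 Å at the product end of the path and O7-C9 measuring 1.44 Å.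

Bonding comes next, and the charges are IAO charges and the bond orders are of Wiberg's kind, in the IAO basis, at B3LYP-D3(BJ)/def2-SVP. The two new links show C5-C1 with a bond order of 0.48 at the transition state and O7-C9 with a bond order of 0.21. The bonds of the starting framework show C5-N8 with a bond order of 1.32, C1-C9 with a bond order of 1.46 and N8-O7 with a bond order of 1.29. The motion across the saddle point divides as follows: C5-C1 makes up 89% of the stretching of the two forming bonds in the imaginary mode, and O7-C9 makes up 11% of the stretching of the two forming bonds in the imaginary mode. On the electron count, partner A has given up 0.12 e of charge at the transition state, and partner B has taken up 0.12 e of charge at the transition state. Measured against the whole path, C5-C1 stands at 46% of its change in bond order at the transition state, and O7-C9 stands at 21% of its change in bond order. The two forming bonds have made 33% of their change in bond order on average. The blind forecast that the transition state would be early holds: the transition state is early.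

The energies remain. What follows is electronic energy at ωB97M-V/def2-TZVP on geometries from B3LYP-D3(BJ)/def2-SVP in the gas phase, with each barrier counted from the complex of the two partners, wherever nothing else is named. From start to finish the path has a -27.4 kcal/mol reaction energy between the minima at the two ends of the path, in electronic energy at ωB97M-V/def2-TZVP//B3LYP-D3(BJ)/def2-SVP in the gas phase. The climb to the saddle point comes out as a barrier that comes to 11.2 kcal/mol above the complex of the two partners, in electronic energy at ωB97M-V/def2-TZVP//B3LYP-D3(BJ)/def2-SVP in the gas phase. The blind forecast of 11.0 kcal/mol for the barrier in electronic energy above the complex of the two partners at ωB97M-V/def2-TZVP//B3LYP-D3(BJ)/def2-SVP in the gas phase proved 0.2 kcal/mol too low, which counts as a hit.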